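What changes in `C[N:9](C)[CH2:7]C#N>>C[NH+:9](C)[CH-:7]C#N`, and how high is its barrier? In the reactant `C[N:9](C)[CH2:7]C#N`, two methyl groups sit on N9, and the next atom along the chain, C7, carries a cyano group. The steps of one class all share one pattern of changing bonds between the same elements; in this step a hydrogen-nitrogen bond forms and a carbon-hydrogen bond breaks; the members are steps that start from one molecule, taken from two public data sets and computed anew. For the class it counts which bonds change and which of them share an atom, nothing else in the molecule; no member has more than 9 non-hydrogen atoms. N9 is an amine nitrogen with three bonds to carbon, to the two methyl carbons and to C7; it bears no hydrogen and no formal charge, and it holds a lone pair. C7 is a methylene carbon placed between N9 and the cyano carbon, and H7 is one of its two hydrogens. The two heavy reacting atoms are directly bonded to each other, and no second molecule takes part. H7 passes from C7 across to its neighbour N9: N9-H7 forms on the lone pair of N9, and C7-H7 breaks in the same step. H7 is the atom that the two changing bonds share. New in the product `C[NH+:9](C)[CH-:7]C#N` is the N-H bond: N9 now carries one hydrogen and a formal positive charge, and C7 carries its one remaining hydrogen and a formal negative charge next to the cyano group. The two formal charges stand on neighbouring atoms, and the molecule as a whole is neutral. Electronic energies in the gas phase, barriers from the minimum at the reactant end of the path; both levels on geometries from B3LYP-D3(BJ)/def2-SVP. Between B3LYP/def2-SVP and B3LYP-D3(BJ)/def2-SVP this step's barrier moves by -0.3 kcal/mol: from 65.3 kcal/mol to 65.0 kcal/mol. Among the 223 steps of its class computed alike the median move is -0.2 kcal/mol; between -0.6 kcal/mol and +0.2 kcal/mol lie eight of ten: this step lies inside that span. In the median the class hardly moves, by -0.2 kcal/mol: what matters is the allowance; the barrier at B3LYP-D3(BJ)/def2-SVP of a next step computed alike is estimated by its barrier at B3LYP/def2-SVP with the class's median added, give or take 0.4 kcal/mol: in the class itself that held for eight of ten or more of the steps. Taken as it is, this step's barrier at B3LYP/def2-SVP misses the one at B3LYP-D3(BJ)/def2-SVP by 0.3 kcal/mol; with the median added the sum reads 65.1 kcal/mol and misses by 0.1 kcal/mol: within the allowance. This step is itself among the 223 steps counted.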